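Look at the groups on the two ring carbons on the left of `C1CC1[c:5]1[n:1][n:8][cH:6][n:2][n:4]1.[CH:3]#[CH:10]>>C1CC1[C@@:5]12[N:1]=[N:8][C@@H:6]([N:2]=[N:4]1)[CH:3]=[CH:10]2`: C5 carries a cyclopropyl group, C6 carries one hydrogen. As drawn, from left to right, this step is a Diels-Alder reaction of an azine with an alkyne. What are the molecules on the left? One is a six-membered ring of four nitrogens and two carbons, with the nitrogens in adjacent pairs, N8-N1 and N2-N4, and with C5 and C6 opposite each other. The other is acetylene, whose carbons C3 and C10 each hold one hydrogen. And on the right? You see a single bicyclic molecule in which C5 and C6 are the bridgeheads, linked by three bridges of two atoms each. Which bonds are new? C6-C3 forms and C5-C10 forms, two new bonds between the alkyne carbons and the ring carbons. Which are gone? No connection between labelled atoms is lost, but bond orders change as drawn. N8-N1 rises to a double bond, and N2-N4 rises to a double bond. C6-N8, C6-N2, N1-C5 and N4-C5 each drop to a single bond. C3-C10, a triple bond on the left, is a double bond on the right. C5 ends up with four neighbours: C10, N1, N4 and the cyclopropyl carbon. C6 has C3, N8, N2 and its hydrogen. The two levels differ in how the energy is computed, not in the structures: the geometries are those of B3LYP-D3(BJ)/def2-SVP; each reaction energy is taken between the separate, relaxed molecules of the two sides; electronic energies in the gas phase are used throughout. At B3LYP-D3(BJ)/def2-SVP this step's reaction energy is -38.8 kcal/mol; at B3LYP-D3(BJ)/def2-TZVP it is -34.1 kcal/mol; the shift is +4.7 kcal/mol. Within the class, over 182 counted steps, the same change of level shifts the reaction energy by +5.2 kcal/mol in the median, by +4.1 kcal/mol to +6.1 kcal/mol in eight of ten; among those counted, this step lies inside that span. As to a further step of the class, its reaction energy at B3LYP-D3(BJ)/def2-SVP plus 5.2 kcal/mol stands for the one at B3LYP-D3(BJ)/def2-TZVP, give or take 1.1 kcal/mol (how far that span reaches from its median); that margin is on the change of level alone. On this step: -38.8 kcal/mol plus 5.2 kcal/mol gives -33.6 kcal/mol, against -34.1 kcal/mol at B3LYP-D3(BJ)/def2-TZVP; the difference, 0.5 kcal/mol, is inside the margin; taken over unchanged, the value at B3LYP-D3(BJ)/def2-SVP would lie 4.7 kcal/mol from the one at B3LYP-D3(BJ)/def2-TZVP.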